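I start with the drawing: `O=[C:5]1[CH:3]=[CH:2][C@@H:9]1C1OCCO1>>O=[C:5]=[CH:3]/[CH:2]=[CH:9]/C1OCCO1`. C5 carries the carbonyl oxygen. C9 carries one hydrogen and the one substituent on the ring, a five-membered ring with two oxygens in it. C3 and C2 each hold one hydrogen and share the double bond. C5, C3, C2 and C9 make a four-membered ring. On the right of the arrow that ring is gone, and I read an open chain with the carbonyl oxygen at the C5 end and the oxygen-bearing ring on C9 at the other.

Now I list what has to change. C5-C9 breaks. C5-C3 rises to a double bond. C2-C9 rises to a double bond. C3-C2 drops to a single bond. One bond breaks and none forms.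

As drawn, from left to right, this step is an electrocyclic ring opening of a cyclobutenone to a vinylketene.

I need a saddle point and a minimum on each side. All of them were optimised at B3LYP-D3(BJ)/def2-SVP. Every other level I take up is a single point on those geometries. Three questions are open. How high is the barrier? What is the reaction energy? How far do these two numbers differ from level to level?

Energies are given in electronic energy at B3LYP-D3(BJ)/def2-SVP in the gas phase and a barrier is counted from the reactant at its lowest located minimum, unless something else is named. The calculation gives a 25.3 kcal/mol barrier at B3LYP-D3(BJ)/def2-SVP in the gas phase, in electronic energy, above the reactant at its lowest located minimum. For the step from end to end I write down a -4.8 kcal/mol reaction energy at B3LYP-D3(BJ)/def2-SVP in the gas phase, in electronic energy, between the reactant and the product, each at its lowest located minimum. I take these two as my reference and move on.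

I keep the functional and change the basis set. What does B3LYP-D3(BJ)/6-31G(d) give? The single points yield a 25.2 kcal/mol barrier at B3LYP-D3(BJ)/6-31G(d)//B3LYP-D3(BJ)/def2-SVP in the gas phase, in electronic energy, above the reactant at its lowest located minimum. Beside it stands a -3.7 kcal/mol reaction energy at B3LYP-D3(BJ)/6-31G(d)//B3LYP-D3(BJ)/def2-SVP in the gas phase, in electronic energy, between the reactant and the product, each at its lowest located minimum. With B3LYP-D3(BJ)/def2-SVP as the reference, B3LYP-D3(BJ)/6-31G(d)//B3LYP-D3(BJ)/def2-SVP moves the barrier, counted from the reactant at its lowest located minimum, by no more than 0.1 kcal/mol, in electronic energy in the gas phase: the two values count as about the same.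

I try the other basis set now. What about B3LYP-D3(BJ)/def2-TZVP? Here I get a 23.0 kcal/mol barrier at B3LYP-D3(BJ)/def2-TZVP//B3LYP-D3(BJ)/def2-SVP in the gas phase, in electronic energy, above the reactant at its lowest located minimum. The step itself comes to a -8.1 kcal/mol reaction energy at B3LYP-D3(BJ)/def2-TZVP//B3LYP-D3(BJ)/def2-SVP in the gas phase, in electronic energy, between the reactant and the product, each at its lowest located minimum. With B3LYP-D3(BJ)/def2-SVP as the reference, B3LYP-D3(BJ)/def2-TZVP//B3LYP-D3(BJ)/def2-SVP gives a barrier, counted from the reactant at its lowest located minimum, that is 2.3 kcal/mol lower, in electronic energy in the gas phase.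

One level in my set carries a different name for the method on the first of those basis sets. What does B3LYP/6-31G(d) give? I note a 25.7 kcal/mol barrier at B3LYP/6-31G(d)//B3LYP-D3(BJ)/def2-SVP in the gas phase, in electronic energy, above the reactant at its lowest located minimum. Its counterpart for the whole step is a -5.1 kcal/mol reaction energy at B3LYP/6-31G(d)//B3LYP-D3(BJ)/def2-SVP in the gas phase, in electronic energy, between the reactant and the product, each at its lowest located minimum. With B3LYP-D3(BJ)/def2-SVP as the reference, B3LYP/6-31G(d)//B3LYP-D3(BJ)/def2-SVP moves the barrier, counted from the reactant at its lowest located minimum, by no more than 0.4 kcal/mol, in electronic energy in the gas phase: the two values count as about the same.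

That leaves a second functional on the original basis set. What does PBE0-D3(BJ)/def2-SVP give? I write down a 27.8 kcal/mol barrier at PBE0-D3(BJ)/def2-SVP//B3LYP-D3(BJ)/def2-SVP in the gas phase, in electronic energy, above the reactant at its lowest located minimum. With it goes a -0.5 kcal/mol reaction energy at PBE0-D3(BJ)/def2-SVP//B3LYP-D3(BJ)/def2-SVP in the gas phase, in electronic energy, between the reactant and the product, each at its lowest located minimum. With B3LYP-D3(BJ)/def2-SVP as the reference, PBE0-D3(BJ)/def2-SVP//B3LYP-D3(BJ)/def2-SVP gives a barrier, counted from the reactant at its lowest located minimum, that is 2.5 kcal/mol higher, in electronic energy in the gas phase.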